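`[H]/N=C/[C:5](=[CH2:4])[CH2:6][CH2:8][NH2:1]>>[H]/N=C/[C:5]([CH3:4])=[CH2:6].[NH:1]=[CH2:8]` On the way to the transition state, does the charge change most at the terminal methylene carbon of the alkene, or at another atom of the reacting ring? The reactant `[H]/N=C/[C:5](=[CH2:4])[CH2:6][CH2:8][NH2:1]` is drawn as a chain with an imine group on a substituted alkene carbon, which also bears an aminoethyl arm. The products are `[H]/N=C/[C:5]([CH3:4])=[CH2:6]` and `[NH:1]=[CH2:8]`. C4-H1 forms, while N1-H1 and C6-C8 break, and the reacting atoms form a ring of six atoms at the transition state. In the calculation, where the path ends, the product molecules lie side by side in one complex.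

Atom by atom, the IAO charge, at B3LYP-D3(BJ)/def2-SVP, in e at the reactant end of the path, then at the transition state, then at the product end: H1 0.22, 0.20, 0.15; N1 -0.54, -0.43, -0.41; C8 -0.12, -0.13, -0.10; C6 -0.26, -0.31, -0.27; C5 -0.01, 0.03, 0.02; C4 -0.27, -0.38, -0.39. C4 is the terminal methylene carbon of the alkene, which becomes a methyl group in the product, and among the named atoms C4 has become more negative by 0.11 e on the way to the transition state, more than any other. N1 is the nitrogen of the primary amine at the end of the arm, bonded to the methylene carbon C8, and on the way to the transition state N1 has become more positive by 0.11 e: the largest such shift among the named atoms.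

The Wiberg bond orders (IAO basis, at B3LYP-D3(BJ)/def2-SVP) of the bonds that change, again at the reactant end of the path, the transition state and the product end: C4-H1 0.00, 0.42, 0.95; N1-H1 0.93, 0.48, 0.00; C6-C8 0.97, 0.39, 0.00; C8-N1 1.04, 1.50, 2.05; C6-C5 1.02, 1.45, 1.84; C5-C4 1.85, 1.32, 1.03. C6-C8 is the carbon-carbon bond inside the aminoethyl arm and C4-H1 joins the amine hydrogen to the alkene terminus; among the bonds that form or break the one furthest along at the transition state is C6-C8, which breaks, at 60% of its change in bond order; the one least far along is C4-H1, which forms, at 44%. In the mode that belongs to the single imaginary frequency of 1457i cm-1 at the transition state, C4-H1 and N1-H1 have the largest shares of the stretching of the three forming and breaking bonds: 51% and 48%. The Wiberg orders of an atom's own changing bonds, summed at the reactant end of the path, then at the transition state, then at the product end: C4 (C4-H1 and C5-C4): 1.85, 1.74, 1.98, with its lowest value at the transition state; N1 (N1-H1 and C8-N1): 1.97, 1.98, 2.05, with less than 0.10 between the three. For the transfer of H1 with release of the small imine, the calculation gives a barrier in electronic energy above the minimum at the reactant end of the path at ωB97M-V/def2-TZVP//B3LYP-D3(BJ)/def2-SVP in the gas phase that comes to 51.1 kcal/mol.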